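Start with what sits on the reacting atoms of `COC(=O)[C:7](=[O:6])[CH2:5][Si:9](C)(C)C`. C5 is a methylene carbon with two hydrogens, and it carries a trimethylsilyl group through Si9. Next to it stands C7, a ketone carbon with a double bond to O6, and the third group on C7 is a methyl ester. The two carbonyl carbons are therefore neighbours. Read along the chain, the reacting atoms run Si9, C5, C7, O6, with silicon at one end, oxygen at the other, and the two carbons between them. The structure on the right of the arrow is `COC(=O)[C:7]([O:6][Si:9](C)(C)C)=[CH2:5]`. The step drawn here, read from left to right, is a 1,3-shift of a silyl group from carbon to oxygen.

Both sides are neutral, neither holds a ring, and one molecule stands on each side of the arrow with the same atoms in it. No other reagent is drawn. Si9-C5 breaks, and Si9-O6 forms in the same step. C7-O6 drops to a single bond, and C5-C7 rises to a double bond. Si9 has four bonds on either side of the arrow: three to its methyl groups, and the fourth to C5 on the left and to O6 on the right. The methyl ester stays on C7 as drawn, with its own carbonyl group and methoxy group unchanged. The product is new in three places: C5 is now a methylene end that keeps its two hydrogens and bears no silicon, C7 bears the silyloxy group and the ester, and O6 links C7 to the trimethylsilyl group.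

Gas phase, electronic energies, barriers from the reactant at its lowest located minimum; the geometries come from B3LYP-D3(BJ)/def2-SVP. From B3LYP-D3(BJ)/def2-SVP to ωB97M-V/def2-TZVP this step's barrier goes from 37.3 kcal/mol to 33.9 kcal/mol: by -3.4 kcal/mol. The class's own record, 118 steps computed alike: a median move of -3.5 kcal/mol, eight of ten from -4.1 kcal/mol to -2.7 kcal/mol: this step lies inside that span. In eight of ten or more of these steps the class's median, added to the barrier at B3LYP-D3(BJ)/def2-SVP, gave the barrier at ωB97M-V/def2-TZVP to within 0.8 kcal/mol: on a next step of the class computed alike allow for that much. On this step itself 37.3 kcal/mol with the median added gives 33.8 kcal/mol, 0.1 kcal/mol from the 33.9 kcal/mol at ωB97M-V/def2-TZVP: within that allowance; with nothing added the two barriers lie 3.4 kcal/mol apart; this step is itself among the 118 steps counted.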